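Read as drawn, `COC[C:3](/[CH:4]=[CH:8]\[CH:5]=[CH2:7])=[C:6]=O>>COC[C:3]1=[CH:4][CH:8]=[CH:5][CH2:7][C:6]1=O` has a methoxymethyl group on C3, right next to the ketene carbon C6, and an unsubstituted methylene end at C7. As drawn, from left to right, this step is a six-electron ring closure of a dienylketene to a cyclohexa-2,4-dienone.

What lies between those two reacting carbons in the reactant? C6 bears the oxygen and is double-bonded to C3. From C3 runs a chain of four carbons, C4, C8, C5 and C7, with one double bond between C4 and C8 and another between C5 and C7. C4, C8 and C5 each bear one hydrogen, and C7 bears two.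

Which bonds change on closure? C6-C7 forms and closes a six-membered ring of C3, C4, C8, C5, C7 and C6. C3-C4 rises to a double bond, and C8-C5 rises to a double bond. C6-C3 drops to a single bond, C4-C8 drops to a single bond, and C5-C7 drops to a single bond.

What is new at the reacting atoms? In `COC[C:3]1=[CH:4][CH:8]=[CH:5][CH2:7][C:6]1=O`, C6 is a ring ketone carbon and C7 is a ring methylene bonded to it.

Both barriers are electronic energies in the gas phase, counted from the reactant at its lowest located minimum, on geometries from B3LYP-D3(BJ)/def2-SVP. From B3LYP/def2-SVP to B3LYP-D3(BJ)/def2-SVP this step's barrier goes from 11.3 kcal/mol to 9.2 kcal/mol: by -2.1 kcal/mol. The class's own record, 115 steps computed alike: a median move of -2.0 kcal/mol, eight of ten from -3.6 kcal/mol to -1.0 kcal/mol: this step lies inside that span. Take the barrier at B3LYP/def2-SVP of a next step computed alike and add the median of its class; the barrier at B3LYP-D3(BJ)/def2-SVP should lie within 1.6 kcal/mol of that: the sum lay that near in eight of ten or more of the steps counted. This step's own barriers, 11.3 kcal/mol at B3LYP/def2-SVP and 9.2 kcal/mol at B3LYP-D3(BJ)/def2-SVP, differ by 2.1 kcal/mol; the class's median added gives a sum of 9.3 kcal/mol, 0.1 kcal/mol away: within the allowance. This step belongs to the 115 steps counted.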